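`CO/[CH:5]=[CH:2]/[CH:9]=[CH:4]/C.C[CH:1]=[O:7]>>CO[C@@H:5]1[CH:2]=[CH:9][C@H:4](C)[C@H:1](C)[O:7]1`

`C/[CH:4]=[CH:9]/[CH:2]=[CH:5]/CO.C[CH:1]=[O:7]>>C[C@H:4]1[CH:9]=[CH:2][C@@H:5](CO)[O:7][C@H:1]1C`

The two reactions drawn here belong to one class: read from left to right, each is a hetero-Diels-Alder reaction of a diene with a heterodienophile.

The methoxy member and the hydroxymethyl member differ in one group: a methoxy group, joined through its oxygen, in the one, and a hydroxymethyl group, joined through its methylene carbon, in the other. In each member the diene is an open chain of four carbons in the sequence C4, C9, C2, C5, with double bonds C4-C9 and C2-C5 and a methyl group on C4. The partner in both reactions is acetaldehyde, whose carbonyl group C1-O7 serves as the heterodienophile and whose C1 carries a methyl group. The bond changes are the same in both members. Two bonds form, C4-C1 and C5-O7, and no bond breaks outright. C4-C9, C2-C5 and C1-O7 each drop to a single bond, and C9-C2 rises to a double bond. The varied group sits directly on C5, an atom that gains a new bond, the one to O7. Each product is a six-membered ring of five carbons and O7, with C9-C2 as its one double bond and methyl groups on C1 and C4. Each is drawn with a defined configuration at C1, C4 and C5.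

Each structure is the one optimised at B3LYP-D3(BJ)/def2-SVP, whatever the level of its energy; the zero of both barriers is the separated molecules; the barriers are told in electronic energy, in the gas phase; a gap is called only where it is larger than 1.0 kcal/mol.

At M06-2X/def2-TZVP the calculation gives 20.7 kcal/mol for the methoxy member and 21.8 kcal/mol for the hydroxymethyl member; the gap is 1.1 kcal/mol, and the lower barrier is the methoxy member's.

The methoxy member comes to a barrier of 20.2 kcal/mol at ωB97M-V/def2-TZVP, the hydroxymethyl member to one of 21.8 kcal/mol, a gap of 1.6 kcal/mol with the methoxy member as the lower.

With the change of level the methoxy member's barrier moves by -0.5 kcal/mol and the hydroxymethyl member's by 0.0 kcal/mol; the hydroxymethyl member's barrier less the methoxy member's makes a gap of +1.1 kcal/mol before the change and of +1.6 kcal/mol after, a move of 0.5 kcal/mol.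

With 527 pairs of 530 reactions of this class counted, by size, the median move is 0.5 kcal/mol for a barrier and 0.2 kcal/mol for a gap, and eight gaps of ten move by 0.4 kcal/mol or less; counted over the 379 pairs whose gap is called at M06-2X/def2-TZVP: the same order at ωB97M-V/def2-TZVP in 361, the other order in none, too close to call in 18; this pair is one of those counted.

Should a further pair of this class come up, the gap at M06-2X/def2-TZVP stands for the gap at ωB97M-V/def2-TZVP, give or take 0.4 kcal/mol in eight cases of ten; a barrier by itself moves by 0.5 kcal/mol in the median, at least twice as far as a gap (0.2 kcal/mol); what is counted is how the change of level carries through a pair, not the error of either level.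

With 0.5 kcal/mol, the move of this pair's gap lies beyond the 0.4 kcal/mol that eight of ten keep; the methoxy member has the lower barrier at M06-2X/def2-TZVP and at ωB97M-V/def2-TZVP alike: the order holds.

How often such an estimate holds was counted on some computed cases of the class; for further cases it may hold less often.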